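Two bonds must break in `C1CC([C:7]2(C3CCC3)[N:6]=[N:1][CH2:8][S:5]2)C1>>C1CC([C-:7](C2CCC2)[S+:5]=[CH2:8])C1.[N:6]#[N:1]`: C8-N1 and N6-C7. No bond has to form. I read the left side. The ring has five atoms: C7, N6, N1, C8 and S5. C7 carries two cyclobutyl groups and is joined to S5 and N6. C8 is a methylene carbon between N1 and S5. N1 and N6 share a double bond. Now I read the right side. N1 and N6 leave as a separate molecule with a triple bond between them. C8-S5 rises to a double bond. S5 stays joined to C7. C7 carries a formal minus charge, and S5 a formal plus charge. The step drawn here, read from left to right, is a loss of dinitrogen from a 2,5-dihydro-1,3,4-thiadiazole to a reactive thiocarbonyl ylide, which goes on to a thiirane in the Barton-Kellogg olefination.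

Now I fix the ground I stand on. The saddle point and the minima on both sides were optimised at B3LYP-D3(BJ)/def2-SVP. Every other level is a single point on those geometries. I have three questions. How high is the saddle point above the reactant at the geometry's own level? What does each other level do to that number? And what becomes of the reaction energy? The level here is B3LYP-D3(BJ)/def2-SVP in the gas phase and the kind of energy electronic energy, save where another is named; a barrier is measured from the reactant at its lowest located minimum.

I take the shifts one at a time. I keep the functional and change the basis set: in electronic energy in the gas phase, the change from B3LYP-D3(BJ)/def2-SVP to B3LYP-D3(BJ)/def2-TZVP//B3LYP-D3(BJ)/def2-SVP lowers the barrier, counted from the reactant at its lowest located minimum, by 5.2 kcal/mol. Next I keep that basis set and change the functional: in electronic energy in the gas phase, the change from B3LYP-D3(BJ)/def2-SVP to PBE0-D3(BJ)/def2-TZVP//B3LYP-D3(BJ)/def2-SVP raises the barrier, counted from the reactant at its lowest located minimum, by 1.5 kcal/mol. Now a third functional, back on the basis set I started from: in electronic energy in the gas phase, the change from B3LYP-D3(BJ)/def2-SVP to ωB97X-D/def2-SVP//B3LYP-D3(BJ)/def2-SVP raises the barrier, counted from the reactant at its lowest located minimum, by 8.7 kcal/mol. That third functional then goes onto the other basis set: in electronic energy in the gas phase, the change from B3LYP-D3(BJ)/def2-SVP to ωB97X-D/def2-TZVP//B3LYP-D3(BJ)/def2-SVP raises the barrier, counted from the reactant at its lowest located minimum, by 3.7 kcal/mol.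

That settles the shifts, so I turn to the barriers, in the same order. I begin where the geometry was found, and the calculation gives a 31.3 kcal/mol barrier above the reactant at its lowest located minimum, in electronic energy at B3LYP-D3(BJ)/def2-SVP in the gas phase. With the basis set changed, I write down a 26.1 kcal/mol barrier above the reactant at its lowest located minimum, in electronic energy at B3LYP-D3(BJ)/def2-TZVP//B3LYP-D3(BJ)/def2-SVP in the gas phase. The second functional comes to a 32.8 kcal/mol barrier above the reactant at its lowest located minimum, in electronic energy at PBE0-D3(BJ)/def2-TZVP//B3LYP-D3(BJ)/def2-SVP in the gas phase. The third functional gives a 40.0 kcal/mol barrier above the reactant at its lowest located minimum, in electronic energy at ωB97X-D/def2-SVP//B3LYP-D3(BJ)/def2-SVP in the gas phase. On its other basis set, I note a 35.0 kcal/mol barrier above the reactant at its lowest located minimum, in electronic energy at ωB97X-D/def2-TZVP//B3LYP-D3(BJ)/def2-SVP in the gas phase.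

Now the reaction energies, in that order again. I start with a 15.7 kcal/mol reaction energy between the separate, relaxed molecules of the two sides, in electronic energy at B3LYP-D3(BJ)/def2-SVP in the gas phase. Next comes a 4.3 kcal/mol reaction energy between the separate, relaxed molecules of the two sides, in electronic energy at B3LYP-D3(BJ)/def2-TZVP//B3LYP-D3(BJ)/def2-SVP in the gas phase. After that I have a 12.6 kcal/mol reaction energy between the separate, relaxed molecules of the two sides, in electronic energy at PBE0-D3(BJ)/def2-TZVP//B3LYP-D3(BJ)/def2-SVP in the gas phase. Then I record a 20.2 kcal/mol reaction energy between the separate, relaxed molecules of the two sides, in electronic energy at ωB97X-D/def2-SVP//B3LYP-D3(BJ)/def2-SVP in the gas phase. My final entry is an 8.8 kcal/mol reaction energy between the separate, relaxed molecules of the two sides, in electronic energy at ωB97X-D/def2-TZVP//B3LYP-D3(BJ)/def2-SVP in the gas phase.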